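`c1ccc(O[C:7](=[CH2:4])[CH2:3][S:6][C:1]#[N:5])cc1>>c1ccc(O[C:7]([CH2:4][N:5]=[C:1]=[S:6])=[CH2:3])cc1`

`COC(=O)C[C:7](=[CH2:4])[CH2:3][S:6][C:1]#[N:5]>>COC(=O)C[C:7]([CH2:4][N:5]=[C:1]=[S:6])=[CH2:3]`

Each of the two reactions drawn here, read from left to right, is a [3,3]-sigmatropic rearrangement of an allylic cyanate or thiocyanate to an isocyanate or isothiocyanate.

The one change between the two structures is the group on C7: a phenoxy group in the phenoxy member, a (methoxycarbonyl)methyl group in the (methoxycarbonyl)methyl member. The rest of each molecule is drawn alike. Each starting molecule is an allylic thiocyanate: C7 carries a terminal methylene, C4, through a double bond, and a second methylene, C3, that holds the sulfur S6. S6 carries the cyano group, C1 triple-bonded to N5. In both members N5-C4 forms and S6-C3 breaks. Along the way C1-S6 rises to a double bond, N5-C1 drops from a triple to a double bond, C3-C7 rises to a double bond and C7-C4 drops to a single bond. The reacting atoms form a ring of six atoms, and C7 is one of them. C7 keeps the same three neighbours, so it gains no bond and loses none; C3 and C4, the atoms that do, are each directly attached to it. The phenoxy member ties its benzene ring to C7 through oxygen; the (methoxycarbonyl)methyl member ties its methyl ester to C7 through one methylene carbon. Each product is an allylic isothiocyanate with the group still on C7, now with C3 as the terminal methylene and C4 bearing N5.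

No lower barrier is named where the two lie within 1.0 kcal/mol; the energies in both media rest on the geometries optimised in the gas phase; all barriers here are electronic energies from one level, B3LYP-D3(BJ)/def2-SVP; both members' barriers are counted from the reactant at its lowest located minimum. The phenoxy member comes to a barrier of 21.4 kcal/mol in the gas phase, the (methoxycarbonyl)methyl member to one of 19.9 kcal/mol; between the two lies a gap of 1.5 kcal/mol, the (methoxycarbonyl)methyl member being the lower. In a conductor-like polarizable continuum model of toluene, the phenoxy member has a barrier of 21.7 kcal/mol and the (methoxycarbonyl)methyl member one of 19.7 kcal/mol: the (methoxycarbonyl)methyl member has the lower barrier, by 2.0 kcal/mol. From the gas phase to the conductor-like model of toluene the phenoxy member's barrier moves by +0.3 kcal/mol and the (methoxycarbonyl)methyl member's by -0.2 kcal/mol; the (methoxycarbonyl)methyl member's barrier less the phenoxy member's makes a gap of -1.5 kcal/mol before the change and of -2.0 kcal/mol after, a move of 0.5 kcal/mol. Over 212 counted pairs, made of 155 reactions of this class, a barrier's move has a median size of 0.6 kcal/mol, a gap's move one of 0.4 kcal/mol, and eight of ten gaps move by no more than 1.0 kcal/mol; the order that is called in the gas phase, in 144 pairs, stands in the conductor-like model of toluene in 140, is turned round in none and is too close to call in 4; this pair is among those counted. When a further pair of the class is taken up, what the gap is in the gas phase serves as the estimate in the conductor-like model of toluene, and eight of ten stay within 1.0 kcal/mol of that; a barrier by itself moves by 0.6 kcal/mol in the median, more than a gap (0.4 kcal/mol) but less than twice as far; these numbers leave aside how near the continuum model comes to the truth. With 0.5 kcal/mol, the move of this pair's gap lies within the allowance of 1.0 kcal/mol; the (methoxycarbonyl)methyl member has the lower barrier in the gas phase and in the conductor-like model of toluene alike: the order holds.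

How often such an estimate holds was counted on some computed cases of the class; for further cases it may hold less often.

The gas-phase barriers are better taken from ωB97M-V/def2-TZVP, which on the same geometries gives 30.4 kcal/mol for the phenoxy member and 28.7 kcal/mol for the (methoxycarbonyl)methyl member.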